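Start with the drawing, `C=C[C:1]#[N+:2][O-:7].c1coc([C:3]#[N:5])n1>>C=C[c:1]1[n:2][o:7][c:3](-c2ncco2)[n:5]1`, and look at what sits on the reacting atoms. On the left, a vinyl group sits on C1, and C1 is bonded to N2, which carries O7. On the right, an oxazole ring sits on C3, the carbon of the cyano group, and N5 is the nitrogen at its end. What has to happen? C1 and N5 must join, and O7 and C3 must join. The two new bonds are C1-N5 and O7-C3, and the transition state holds a ring of five atoms: C1, N2, O7, C3 and N5. The step drawn here, read from left to right, is a 1,3-dipolar cycloaddition of a nitrile oxide to a nitrile.

Now someone asks you for the barrier of this step. How high is it? Is there one answer or several, and what changes from one answer to the next? Let us fix our terms. The level is ωB97M-V/def2-TZVP//B3LYP-D3(BJ)/def2-SVP in the gas phase and the energies are given in electronic energy, unless something else is named; a barrier is counted from the separated molecules. For this saddle point, the calculation gives a barrier of 12.3 kcal/mol in electronic energy above the separated molecules at ωB97M-V/def2-TZVP//B3LYP-D3(BJ)/def2-SVP in the gas phase. Take that as your starting point and walk through the kinds of energy.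

What happens with zero-point energy? You then have a barrier of 13.0 kcal/mol in electronic energy with zero-point energy above the separated molecules at ωB97M-V/def2-TZVP//B3LYP-D3(BJ)/def2-SVP in the gas phase. And with enthalpy? You get a barrier of 12.6 kcal/mol in enthalpy above the separated molecules at ωB97M-V/def2-TZVP//B3LYP-D3(BJ)/def2-SVP in the gas phase. Now on to free energy. The free energy of activation is the difference in Gibbs energy between the transition state and the separated reactants, each in its standard state. With harmonic modes, the calculation arrives at a barrier of 24.7 kcal/mol in free energy (harmonic, 1 atm) above the separated molecules at ωB97M-V/def2-TZVP//B3LYP-D3(BJ)/def2-SVP in the gas phase. Treat the low modes differently and you have a barrier of 25.7 kcal/mol in free energy (low modes after Grimme, 1 atm) above the separated molecules at ωB97M-V/def2-TZVP//B3LYP-D3(BJ)/def2-SVP in the gas phase. What about the standard state? The harmonic treatment gives a barrier of 22.8 kcal/mol in free energy (harmonic, 1 M) above the separated molecules at ωB97M-V/def2-TZVP//B3LYP-D3(BJ)/def2-SVP in the gas phase, and the low-mode treatment gives a barrier of 23.8 kcal/mol in free energy (low modes after Grimme, 1 M) above the separated molecules at ωB97M-V/def2-TZVP//B3LYP-D3(BJ)/def2-SVP in the gas phase.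

Next, keep the structures and swap the method. What do you get? On the geometries optimised at B3LYP-D3(BJ)/def2-SVP, the saddle point's and those of the minima on both sides, the barrier in electronic energy above the separated molecules in the gas phase comes to 9.1 kcal/mol at B3LYP-D3(BJ)/def2-SVP, 12.7 kcal/mol at B3LYP/6-31G(d), 9.1 kcal/mol at PBE0-D3(BJ)/def2-SVP, 10.9 kcal/mol at PBE0-D3(BJ)/def2-TZVP and 12.3 kcal/mol at ωB97M-V/def2-TZVP. Now take each method in turn against the one that made the geometries. Going from B3LYP-D3(BJ)/def2-SVP to B3LYP/6-31G(d)//B3LYP-D3(BJ)/def2-SVP, in electronic energy in the gas phase, raises the barrier, counted from the separated molecules, by 3.6 kcal/mol. Going from B3LYP-D3(BJ)/def2-SVP to PBE0-D3(BJ)/def2-SVP//B3LYP-D3(BJ)/def2-SVP, in electronic energy in the gas phase, moves the barrier, counted from the separated molecules, by 0.0 kcal/mol, which counts as about the same. Going from B3LYP-D3(BJ)/def2-SVP to PBE0-D3(BJ)/def2-TZVP//B3LYP-D3(BJ)/def2-SVP, in electronic energy in the gas phase, raises the barrier, counted from the separated molecules, by 1.8 kcal/mol.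

And if you surround the molecules with a continuum? Two solvents were tried, each with two models. Going from the gas phase to a conductor-like polarizable continuum model of acetonitrile at B3LYP-D3(BJ)/def2-SVP, in electronic energy, raises the barrier, counted from the separated molecules, by 2.7 kcal/mol, and going from the gas phase to the SMD (solvation model based on density) continuum model of acetonitrile at B3LYP-D3(BJ)/def2-SVP, in electronic energy, raises the barrier, counted from the separated molecules, by 2.3 kcal/mol. Going from the gas phase to a conductor-like polarizable continuum model of toluene at B3LYP-D3(BJ)/def2-SVP, in electronic energy, raises the barrier, counted from the separated molecules, by 1.4 kcal/mol, and going from the gas phase to the SMD (solvation model based on density) continuum model of toluene at B3LYP-D3(BJ)/def2-SVP, in electronic energy, raises the barrier, counted from the separated molecules, by 1.6 kcal/mol.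

Where does the step lead? The ring closure has a reaction energy of -48.8 kcal/mol in electronic energy between the minima at the two ends of the path at B3LYP-D3(BJ)/def2-SVP in the gas phase. It also has a reaction energy of -55.9 kcal/mol in electronic energy between the minima at the two ends of the path at ωB97M-V/def2-TZVP//B3LYP-D3(BJ)/def2-SVP in the gas phase.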